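`CC(C)(C)[S@@:1](=O)[O:8][CH2:2][C:7](Br)=[CH2:9]`

One new bond has to form, C9-S1, and one has to break, C2-O8, in `CC(C)(C)[S@@:1](=O)[O:8][CH2:2][C:7](Br)=[CH2:9]>>CC(C)(C)[S:1](=O)([CH2:9][C:7](Br)=[CH2:2])=[O:8]`. The step drawn here, read from left to right, is a [2,3] rearrangement of an allyl sulfinate to an allyl sulfone.

The drawn reactant shows what has to move. S1 carries the tert-butyl group, a doubly bonded oxygen and O8; O8 is joined to C2, C2 to C7, and C7 bears the bromine and the double bond to C9. In the drawn product, C7-C2 rises to a double bond, C9-C7 drops to a single bond, and O8-S1 rises to a double bond. At the saddle point the reacting atoms S1, O8, C2, C7 and C9 form a ring of five atoms.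

That saddle point and the minima on both sides were optimised at B3LYP-D3(BJ)/def2-SVP, and every other level here is a single point on those structures. What does each change of level do to the barrier of this one saddle point?

An energy scale comes in at this point. The level is B3LYP-D3(BJ)/def2-SVP in the gas phase, the energies are given in electronic energy and a barrier is counted from the reactant at its lowest located minimum, unless something else is named. The first single point changes the basis set alone: from B3LYP-D3(BJ)/def2-SVP to B3LYP-D3(BJ)/def2-TZVP//B3LYP-D3(BJ)/def2-SVP the barrier, counted from the reactant at its lowest located minimum, falls by 6.2 kcal/mol; both barriers are in electronic energy in the gas phase. The next single point brings a third basis set: from B3LYP-D3(BJ)/def2-SVP to B3LYP/6-31G(d)//B3LYP-D3(BJ)/def2-SVP the barrier, counted from the reactant at its lowest located minimum, moves by 0.1 kcal/mol: the two values count as about the same (this shift includes the effect of dropping the dispersion correction); both barriers are in electronic energy in the gas phase. On that basis set another functional comes in: from B3LYP-D3(BJ)/def2-SVP to M06-2X/6-31G(d)//B3LYP-D3(BJ)/def2-SVP the barrier, counted from the reactant at its lowest located minimum, rises by 7.0 kcal/mol; both barriers are in electronic energy in the gas phase. The remaining single point pairs a third functional with the basis set of the first one: from B3LYP-D3(BJ)/def2-SVP to ωB97X-D/def2-TZVP//B3LYP-D3(BJ)/def2-SVP the barrier, counted from the reactant at its lowest located minimum, moves by 0.1 kcal/mol: the two values count as about the same; both barriers are in electronic energy in the gas phase.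

How high, then, is the barrier at each level? The geometry's own level gives the step a 34.5 kcal/mol barrier at B3LYP-D3(BJ)/def2-SVP in the gas phase, in electronic energy, above the reactant at its lowest located minimum. The first single point gives this saddle point a 28.3 kcal/mol barrier at B3LYP-D3(BJ)/def2-TZVP//B3LYP-D3(BJ)/def2-SVP in the gas phase, in electronic energy, above the reactant at its lowest located minimum. Next comes a 34.4 kcal/mol barrier at B3LYP/6-31G(d)//B3LYP-D3(BJ)/def2-SVP in the gas phase, in electronic energy, above the reactant at its lowest located minimum. The step then faces a 41.5 kcal/mol barrier at M06-2X/6-31G(d)//B3LYP-D3(BJ)/def2-SVP in the gas phase, in electronic energy, above the reactant at its lowest located minimum. The remaining single point places before the reactant a 34.6 kcal/mol barrier at ωB97X-D/def2-TZVP//B3LYP-D3(BJ)/def2-SVP in the gas phase, in electronic energy, above the reactant at its lowest located minimum.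

What separates the two ends of the step, the allyl sulfinate and the allyl sulfone? The optimised minima have a reaction energy of 3.7 kcal/mol at B3LYP-D3(BJ)/def2-SVP in the gas phase, in electronic energy, between the reactant and the product, each at its lowest located minimum. The first single point assigns them a reaction energy of -9.2 kcal/mol at B3LYP-D3(BJ)/def2-TZVP//B3LYP-D3(BJ)/def2-SVP in the gas phase, in electronic energy, between the reactant and the product, each at its lowest located minimum. Next comes a reaction energy of 4.1 kcal/mol at B3LYP/6-31G(d)//B3LYP-D3(BJ)/def2-SVP in the gas phase, in electronic energy, between the reactant and the product, each at its lowest located minimum. The same two structures then show a reaction energy of 2.1 kcal/mol at M06-2X/6-31G(d)//B3LYP-D3(BJ)/def2-SVP in the gas phase, in electronic energy, between the reactant and the product, each at its lowest located minimum. The remaining single point gives them a reaction energy of -11.6 kcal/mol at ωB97X-D/def2-TZVP//B3LYP-D3(BJ)/def2-SVP in the gas phase, in electronic energy, between the reactant and the product, each at its lowest located minimum.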